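Trust the drawing first, and only the drawing. The ring compound `c1ccc(-[c:8]2[n:7][cH:10][cH:2][n:1][n:3]2)cc1` has a six-membered ring with three nitrogen atoms. On that ring, C8 carries the phenyl group and stands between N7 and N3, while C2 carries one hydrogen and stands between N1 and C10. In the alkene `CS[CH:5]=[CH2:9]`, C5 carries the methylthio group and C9 is the methylene end. The whole step is drawn as `c1ccc(-[c:8]2[n:7][cH:10][cH:2][n:1][n:3]2)cc1.CS[CH:5]=[CH2:9]>>CS[C@H:5]1[C@@H:2]2[CH:10]=[N:7][C@@:8](c3ccccc3)([N:3]=[N:1]2)[CH2:9]1`.

As drawn, from left to right, this step is a Diels-Alder reaction of an azine with an alkene.

Two bonds form, C8-C9 and C2-C5, and in the drawn product N3-N1 and N7-C10 are double bonds, while C5-C9 has dropped from a double to a single bond. C8 and C2 stand opposite each other in the ring. In the product three bridges join them: N3 and N1, N7 and C10, C9 and C5.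

What should such a pair do? The forecaster reasoned that the three ring nitrogens would make the ring electron-poor. It reasoned that the sulfur would make the alkene electron-rich and C9 its nucleophilic end. The forecaster expected C8-C9 to change before C2-C5, because it mistook C8 for the most electrophilic ring carbon, which in this triazine is C10. It reasoned that C2-C5 would close only after the saddle point, so the transition state should be early. The forecaster expected one continuous stage with no intermediate. The forecaster reasoned that the match between the partners would decide the height of the barrier.

All of that needs testing. Energies need a convention: the level is B3LYP-D3(BJ)/def2-SVP in the gas phase and the energies are given in electronic energy, unless something else is named; a barrier is counted from the complex of the two partners. Bond orders need one too: by bond order is meant the Wiberg bond order in the IAO basis, by charge the IAO charge.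

How far apart do C8 and C9 stand on the climb, and C2 and C5?

At 24% of the stretch of the path in which the bonds change the electronic energy at B3LYP-D3(BJ)/def2-SVP in the gas phase is 18.2 kcal/mol above the complex of the two partners, with C8-C9 at 2.35 Å (bond order 0.14), C2-C5 at 2.46 Å (0.11).

Where does the transition state lie in that stretch?

The transition state lies at 55% of the stretch of the path in which the bonds change. The blind forecast that the transition state would be early does not hold: judged by how far the bond changes have come, the transition state is central.

How high does that transition state stand above the complex?

The calculation gives a 27.4 kcal/mol barrier in electronic energy above the complex of the two partners at B3LYP-D3(BJ)/def2-SVP in the gas phase. Beside it stands a 27.8 kcal/mol barrier in electronic energy above the complex of the two partners at ωB97M-V/def2-TZVP//B3LYP-D3(BJ)/def2-SVP in the gas phase. For the height, the blind forecast of 20.0 kcal/mol for the barrier in electronic energy above the complex of the two partners at B3LYP-D3(BJ)/def2-SVP in the gas phase lies 7.4 kcal/mol under the calculated value.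

Do C8-C9 and C2-C5 change one after the other?

The blind forecast that C8-C9 would change before C2-C5 along the path has the numbers leaning its way: they put C8-C9 ahead, though not by enough on every measure for a firm call.

How many stages does the path have?

The forecast that the path would run in one stage holds: along the path the bonds change in one stage.

What do C8-C9 and C2-C5 show beyond the transition state?

At 77% of the stretch of the path in which the bonds change the electronic energy at B3LYP-D3(BJ)/def2-SVP in the gas phase is 20.3 kcal/mol above the complex of the two partners, with C8-C9 at 1.80 Å (bond order 0.75), C2-C5 at 1.96 Å (0.65).

At 77% of that stretch the path is not yet at its end: the energy there lies 19.8 kcal/mol above the minimum at the product end of the path. The step carries a 0.5 kcal/mol reaction energy in electronic energy between the minima at the two ends of the path at B3LYP-D3(BJ)/def2-SVP in the gas phase. On the same geometries the more reliable ωB97M-V/def2-TZVP gives this step a reaction energy of -7.1 kcal/mol. In electronic energy the step is therefore downhill, not uphill.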